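`[Ni:4](<-[P:1](C(C)(C)C)(C(C)(C)C)C)([Cl:2])[CH2:3][CH2:6]c1ccccc1-n1c(=O)c2c(N)scc2c(C(NC2CC2)=O)n1`

The organic partner is an arylethyl chain bound to nickel through C3, and C6 is the next carbon along it. Labels to keep straight: C3 is the methylene carbon on Ni4, and C6 is the benzylic carbon bearing H6. The phenyl ring on C6 carries, at its ortho position, the ring nitrogen of a pyridazinone fused to a thiophene; the thiophene holds an amino group and the pyridazinone holds a cyclopropyl amide. Here is the step: `[Ni:4](<-[P:1](C(C)(C)C)(C(C)(C)C)C)([Cl:2])[CH2:3][CH2:6]c1ccccc1-n1c(=O)c2c(N)scc2c(C(NC2CC2)=O)n1>>[NiH:4]<-1(<-[CH2:3]=[CH:6]1c1ccccc1-n1c(c2c(N)scc2c(C(NC2CC2)=O)n1)=O)([Cl:2])<-[P:1](C)(C(C)(C)C)C(C)(C)C`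

What happens here is the loss of a beta hydrogen from a nickel alkyl to the metal. Arrows in the drawing mark atoms through which ligands lend electrons to the metal, and arrows from neighbouring carbons stand together for one side-on hold. Both energies and geometries were computed with OrbMol v2 (a neural network potential). In the starting complex Ni4 carries di-tert-butylmethylphosphine and chloride. At the start H6 and C6 are held by Ni4 in an agostic contact, which the drawing does not show. By the drawing, Ni4-H6 forms while C6-H6 breaks; C6 joins Ni4 as part of the bound alkene. At the start C3 stands across Ni4 from P1, at the end the former H6 from Cl2; forms with the ligands rearranged were not examined. The complex was taken as a singlet throughout.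

The forecaster saw the drawing, the kind of step, the method and a note on the starting form, but no number. The forecaster took Ni4 as a neutral nickel centre and placed the agostic C6-H6 bond opposite chloride, with H6 already touching the metal and that bond already weakened. It reasoned that the hydrogen therefore had little distance to travel, and it judged the cost to be finishing a shift within a tight ring of Ni4, C3, C6 and H6, not opening a site or shedding a ligand. Chloride seemed a weak partner across the metal, so a hydride forming opposite it looked well tolerated, and the alkene settling opposite P1 relieved a poor pairing of strong donors as the alkyl left that position. The forecaster counted the benzylic position as a help too, reasoning that the aryl ring on C6 stabilised the developing alkene and weakened the breaking bond. Against that, it expected that the ortho-substituted ring had to rotate towards coplanarity and might clash with the tert-butyl groups, and it judged that this strain, plus the loss of a strong nickel-carbon bond, kept the barrier from vanishing. The forecaster settled on a low barrier and a fairly late saddle point, with Ni4-H6 only slightly longer than a finished hydride bond.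

Now the calculation, geometry first. In the starting form C6-H6 is 1.23 Å. Ni4-C6 is 2.12 Å in the starting form. In the starting form Ni4-H6 is 1.61 Å, at the top of the barrier 1.44 Å, in the final form 1.44 Å. The guess for Ni4-H6 in the transition state, 1.47 Å, turned out 0.03 Å too long. No length is given for C6-H6 in the transition structure, where the method is less sure. What happens to the framework around the moving hydrogen? Ni4-C3 runs from 1.88 Å in the starting form to 2.00 Å at the top of the barrier. In the starting form Ni4-P1 is 2.27 Å, at the top of the barrier 2.20 Å, in the final form 2.15 Å. Ni4-Cl2 is 2.17 Å in the starting form, 2.22 Å at the top of the barrier and 2.24 Å in the final form. In the starting form C3-C6 is 1.47 Å, at the top of the barrier 1.39 Å, in the final form 1.36 Å.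

On to the energies. OrbMol v2 was fitted to ωB97M-V/def2-TZVPD; a small network taught at this level on similar steps corrected its electronic energies. Zero-point energy is missing from the electronic energies, while a hydrogen moves in this step. Barriers are counted from the starting form, as gas-phase electronic energy, save where noted. The step passes through a saddle point 2.4 kcal/mol above the start in electronic energy. The barrier belongs to one initial conformer. The guess for the barrier in electronic energy, 6.0 kcal/mol, lay 3.6 kcal/mol too high. End minus start is 0.1 kcal/mol in electronic energy, too little to call one the lower. The step also carries a free energy barrier of 2.1 kcal/mol at 298 K and one atmosphere (Grimme's treatment of low modes). In free energy at 298 K the end lies at 0.0 kcal/mol against the start. The correction enters the electronic energy only, and the thermal terms are the potential's own. One barrier of the step, forward or back, lies near the error of the method. Just this step of the cycle was calculated.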